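In `COC(=O)[C:5]1=[CH:4][C@H:8]2[C@@H]([Se]C)C[C@@H:9]1[O:2][C:1]2=O>>COC(=O)[C:5]1=[CH:9]C[C@H]([Se]C)[CH:8]=[CH:4]1.O=[C:1]=[O:2]`, the two bonds that have to break are C8-C1 and C9-O2; C1 departs with O2 and its carbonyl oxygen as carbon dioxide, and no atoms that were apart become joined. In the reactant, C5 and C4 share a carbon-carbon double bond, with the methyl ester group on C5 and a hydrogen on C4. C4 is bonded to C8, and C5 is bonded to C9, each of these two carbons bearing one hydrogen. Besides this path through C4 and C5, C8 and C9 are joined in two other ways. One link is the carbonyl carbon C1 and the oxygen O2, with C1 on C8 and O2 on C9. The other is a chain of two carbons: a carbon bearing a hydrogen and the methylseleno group stands next to C8, and a methylene group stands next to C9. In the carbon ring that remains, C8-C4 rises to a double bond, C5-C9 rises to a double bond, and C4-C5 drops to a single bond. In the departing molecule, O2-C1 rises to a double bond. The new diene ring holds six carbon atoms. C8, C4 and C9 now each bear one hydrogen as alkene carbons, and C5 bears the ester group as an alkene carbon.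

For this reaction's class there is a card (a summary in numbers, counted over reactions of one class), made from 57 reactions that we computed ourselves; as drawn, each is a retro-Diels-Alder loss of carbon dioxide from the bicyclic adduct of a 2-pyrone and an alkene; these reactions all start from the adduct of 2-pyrone, methyl 2-pyrone-3-carboxylate or methyl 2-pyrone-5-carboxylate, and a monosubstituted alkene. At ωB97M-V/def2-TZVP//B3LYP-D3(BJ)/def2-SVP in the gas phase, all energies are electronic; a barrier counts from the minimum at the reactant end of the path. The card's barriers: median 38.5 kcal/mol; eight in ten from 35.9 kcal/mol to 39.8 kcal/mol. Tried on its own members, each left out in turn, the median of the others misses the calculated barrier by 1.1 kcal/mol on the mean; 81% of these estimates lie within two kcal/mol. For this reaction the estimate, the median of the other members, is 38.5 kcal/mol. For this reaction the calculation gives a barrier of 36.3 kcal/mol. Among the card's barriers this one lies inside the span that holds eight of ten. The estimate is 2.2 kcal/mol too high; this miss is larger than the card's mean error, 1.1 kcal/mol. At the saddle point, for C8-C1 eight of ten of the card's reactions have 1.79 Å to 1.84 Å, the card estimates 1.83 Å, and the calculation gives 1.82 Å; for C9-O2 eight of ten of the card's reactions have 2.12 Å to 2.19 Å, the card estimates 2.14 Å, and the calculation gives 2.11 Å.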